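Two bonds have to be made in `C=C[C:9]#[N+:5][O-:3].O=C1CC[CH:4]=[C:6]1Br>>C=C[C:9]1=[N:5][O:3][C@:6]2(Br)C(=O)CC[C@H:4]12`, C9-C4 and O3-C6, and no bond has to be broken outright. As drawn, from left to right, this step is a 1,3-dipolar cycloaddition of a nitrile oxide to an alkene. Look at the left-hand molecule: what is it? It is a nitrile oxide with a vinyl group on C9. Its reacting chain runs C9, N5, O3: C9 is triply bonded to N5, N5 carries a positive formal charge, and O3, bonded to N5 alone, carries a negative one. And the second molecule? It is a cyclopentenone, a ring of five carbons with a ketone group. Its double bond joins C4 and C6. What sits on those two atoms? C6 bears a bromine atom and is bonded to the ketone carbon; C4 bears a hydrogen and is bonded to a ring methylene group. Now you can pair the ends. C9 of the nitrile oxide bonds to C4, the alkene carbon with the hydrogen, and O3 bonds to C6, the alkene carbon with the bromine. C9-N5 drops to a double bond and C4-C6 drops to a single bond, both in the same step. At the saddle point the reacting atoms C9, N5, O3, C6 and C4 form a ring of five atoms. What is new in the product? You get a new ring holding N5 and O3, fused to the cyclopentanone along C4-C6. The formal charges on N5 and O3 are gone, C6 now bears O3 beside its bromine, and C4 now bears C9 beside its hydrogen. The geometries come from B3LYP-D3(BJ)/def2-SVP; the barriers, electronic energies in the gas phase, count from the separated molecules. From M06-2X/def2-TZVP to ωB97M-V/def2-TZVP this step's barrier goes from 16.9 kcal/mol to 14.1 kcal/mol: by -2.8 kcal/mol. That move has a median of -3.1 kcal/mol in its class (1,453 steps computed alike) and runs from -3.7 kcal/mol to -2.2 kcal/mol in eight of ten: this step lies inside that span. Add the class's median to a barrier at M06-2X/def2-TZVP: in eight of ten or more of these steps the sum lay within 0.9 kcal/mol of the barrier at ωB97M-V/def2-TZVP; on a next step of the class allow for as much. For this step too the sum came within the allowance: 13.8 kcal/mol, 0.3 kcal/mol from its barrier at ωB97M-V/def2-TZVP.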